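One group is all that separates these two reactions: a cyclopentyl ring in one member, a 2-fluorophenyl ring in the other. The cyclopentyl member is drawn as `C1CCC(CC[S@@H+:1][SiH2-:4])C1>>C1CCC(CC[S:1][SiH3:4])C1`. The 2-fluorophenyl member starts from `Fc1ccccc1CC[SH+][SiH2-]` and ends as `Fc1ccccc1CCS[SiH3]`.

What has to be known about the step itself? In both members H1 moves from S1 to Si4: S1-H1 breaks and Si4-H1 forms. As drawn, S1 carries a formal plus charge and Si4 a formal minus charge in the reactant, and both atoms are neutral in the product. No bond of the ring or of the chain changes in the drawing.

Where does the varied group sit? It stands on neither reacting atom and on no neighbour of one: a chain of two methylene groups lies between the ring and S1, and Si4 lies beyond S1. In the 2-fluorophenyl member, the fluorine stands on the ring carbon beside the one that bears the chain.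

That placing raises several questions. Does a change at this distance reach the barrier at all, and by how much? Does the saddle point stand elsewhere on the path? Do the reacting atoms differ there? Does the end of the step differ?

Any number needs its terms fixed: here the level is ωB97M-V/def2-TZVP//B3LYP-D3(BJ)/def2-SVP in the gas phase, energies are told in electronic energy and a barrier is measured from the reactant at its lowest located minimum, save where something else is named. On the barrier itself, from the cyclopentyl member to the 2-fluorophenyl member the barrier in electronic energy above the reactant at its lowest located minimum at ωB97M-V/def2-TZVP//B3LYP-D3(BJ)/def2-SVP in the gas phase goes up by 2.7 kcal/mol, from 19.2 kcal/mol to 21.9 kcal/mol.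

The barrier is one number, and the saddle point still has its bonds to be examined, each in each member. For that examination, by bond order is meant the Wiberg bond order in the IAO basis, by charge the IAO charge, at B3LYP-D3(BJ)/def2-SVP. S1 is the reacting atom on the side of the chain, so the bond to ask about is S1-H1, and then Si4-H1. How do the two stand against each other? At the transition state of the cyclopentyl member, Si4-H1 and S1-H1 are about equally far along, and at the transition state of the 2-fluorophenyl member, Si4-H1 and S1-H1 are about equally far along.

Where on the path does the saddle point lie? The transition state is central in both members.

What of the progress of the bonds, the charges on the three reacting atoms, and the evenness of the change? The two members are about the same in the mean share of their change in bond order that the two forming and breaking bonds have made, the charge on Si4, the charge on S1, the charge on H1 and the synchronicity, all at the transition state.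

There remains the end of the step, with the former H1 on Si4: the reaction energy in electronic energy between the reactant and the product, each at its lowest located minimum at ωB97M-V/def2-TZVP//B3LYP-D3(BJ)/def2-SVP in the gas phase for the 2-fluorophenyl member, -41.5 kcal/mol, is higher than that for the cyclopentyl member, -44.2 kcal/mol.

One check is still open: does the order of the two barriers hang on the method used for the energies? The barrier in electronic energy above the reactant at its lowest located minimum at B3LYP-D3(BJ)/def2-SVP in the gas phase for the 2-fluorophenyl member, 18.9 kcal/mol, is higher than that for the cyclopentyl member, 15.4 kcal/mol.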